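Trust nothing yet; check the drawing atom by atom. At the reactant end of the path stands `CC(C)O[C@@H:6]1[C:5](C)=[CH:4][O:2]1`, and every bond in it is still as drawn. The molecule holds a ring of four atoms. Go round it: O2 is joined to C4 and C6, and C5 lies between C4 and C6. C6 carries a hydrogen and the isopropoxy group, C5 carries a methyl group, C4 carries a hydrogen, and C4 and C5 share the double bond of the ring. Drawn in full, the step is `CC(C)O[C@@H:6]1[C:5](C)=[CH:4][O:2]1>>CC(C)O/[CH:6]=[C:5](\C)[CH:4]=[O:2]`. As drawn, from left to right, this step is a four-electron ring opening of a 2H-oxete.

Now compare the two sides. O2-C6 breaks, and the ring opens. O2-C4 rises to a double bond, C5-C6 rises to a double bond, and C4-C5 drops to a single bond. On the right, a chain runs from the isopropoxy group through C6, C5 and C4 to O2. Check the substituents too: C6 still carries the isopropoxy group, C5 the methyl group, and C4 its hydrogen, while O2 ends the chain with nothing further attached. A drawing names the bonds; lengths and energies have to come from the calculation. Unless something else is named, an energy here is an electronic energy at B3LYP-D3(BJ)/def2-SVP in the gas phase and a barrier is counted from the minimum at the reactant end of the path. By bond order is meant the Wiberg bond order in the IAO basis.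

How long is O2-C6 near the start of the stretch, what is its bond order, and what energy goes with them? 4% of the way along the stretch of the path in which the bonds change, the electronic energy at B3LYP-D3(BJ)/def2-SVP in the gas phase lies 3.3 kcal/mol above the minimum at the reactant end of the path; O2-C6 measures 1.59 Å (bond order 0.77).

What price does the path demand for taking O2-C6 apart? The calculation gives the path a barrier of 11.3 kcal/mol above the minimum at the reactant end of the path, in electronic energy at B3LYP-D3(BJ)/def2-SVP in the gas phase. Beside it stands a barrier of 14.6 kcal/mol above the minimum at the reactant end of the path, in electronic energy at ωB97M-V/def2-TZVP//B3LYP-D3(BJ)/def2-SVP in the gas phase.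

Where, on the way of O2-C6 from bonded to broken, does the transition state lie? 48% of the stretch of the path in which the bonds change lies before the transition state. And at what place on the stretch does O2-C6 stand at the midpoint of its change? O2-C6 is half changed at 44% of that stretch. How far has O2-C6 moved in bond order at the saddle point itself? At the transition state the breaking bond stands at 55% of its change in bond order; under 40% counts as early and over 60% as late, so it is central; the per cent of the stretch measures something else, the place on the way. The path has a single stage.

What is left of O2-C6 at the close of the stretch, and what energy stands there? 97% of the way along the stretch of the path in which the bonds change, the electronic energy at B3LYP-D3(BJ)/def2-SVP in the gas phase lies 0.5 kcal/mol above the minimum at the reactant end of the path; O2-C6 measures 2.40 Å (bond order 0.12). The path goes on beyond the point at 97% of that stretch: the energy there is still 25.3 kcal/mol above the minimum at the product end of the path. The step as a whole comes with a reaction energy that comes to -24.8 kcal/mol between the minima at the two ends of the path, in electronic energy at B3LYP-D3(BJ)/def2-SVP in the gas phase.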